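What do the drawn structures tell before any energy is asked for? In `Br[C:5]#[N+:3][O-:7]` the carbon C5 carries a bromine and is triply bonded to N3, which bears the positive formal charge; O7 on N3 bears the negative one. In `O=C1CCC[C:9](Cl)=[CH:4]1` the double bond C4-C9 lies in a six-membered ring: C9 carries a chlorine, and C4 carries a hydrogen and sits next to the carbonyl carbon. The product `O=C1CCC[C@@:9]2(Cl)[O:7][N:3]=[C:5](Br)[C@@H:4]12` has two new bonds. C5-C4 forms and O7-C9 forms. C4-C9 drops to a single bond, and the triple bond C5-N3 is drawn as a double bond in the product. At the saddle point the reacting atoms form a ring of five atoms.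

How high is the barrier of this step, and how does the number depend on the level that is asked? A convention has to be fixed at this point: what follows is electronic energy at B3LYP-D3(BJ)/def2-SVP in the gas phase wherever nothing else is named, with each barrier counted from the separated molecules. The saddle point and the minima on both sides were optimised at this level, and every other level is a single point on those structures.

What do the barriers come to? The calculation finds that with the saddle point and the minima on both sides kept as optimised at B3LYP-D3(BJ)/def2-SVP, the barrier in electronic energy above the separated molecules in the gas phase comes to 7.3 kcal/mol at B3LYP-D3(BJ)/def2-SVP, 13.8 kcal/mol at B3LYP/6-31G(d), 5.0 kcal/mol at B3LYP-D3(BJ)/6-31G(d), 10.9 kcal/mol at M06-2X/6-31G(d), 8.0 kcal/mol at PBE0-D3(BJ)/def2-SVP and 15.3 kcal/mol at ωB97X-D/def2-TZVP.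

And the reaction energy? At the level of the geometries the calculation gives a -46.2 kcal/mol reaction energy in electronic energy between the separate, relaxed molecules of the two sides at B3LYP-D3(BJ)/def2-SVP in the gas phase. A second value is a -43.1 kcal/mol reaction energy in electronic energy between the separate, relaxed molecules of the two sides at B3LYP/6-31G(d)//B3LYP-D3(BJ)/def2-SVP in the gas phase. With the dispersion term in the level's name comes a -51.4 kcal/mol reaction energy in electronic energy between the separate, relaxed molecules of the two sides at B3LYP-D3(BJ)/6-31G(d)//B3LYP-D3(BJ)/def2-SVP in the gas phase. Next stands a -57.7 kcal/mol reaction energy in electronic energy between the separate, relaxed molecules of the two sides at M06-2X/6-31G(d)//B3LYP-D3(BJ)/def2-SVP in the gas phase. Then there is a -52.1 kcal/mol reaction energy in electronic energy between the separate, relaxed molecules of the two sides at PBE0-D3(BJ)/def2-SVP//B3LYP-D3(BJ)/def2-SVP in the gas phase. The list closes with a -47.3 kcal/mol reaction energy in electronic energy between the separate, relaxed molecules of the two sides at ωB97X-D/def2-TZVP//B3LYP-D3(BJ)/def2-SVP in the gas phase.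

Which way, and by how much, does each barrier differ from that of the geometry's own level? In electronic energy in the gas phase, the change from B3LYP-D3(BJ)/def2-SVP to B3LYP/6-31G(d)//B3LYP-D3(BJ)/def2-SVP raises the barrier, counted from the separated molecules, by 6.6 kcal/mol. In electronic energy in the gas phase, the change from B3LYP-D3(BJ)/def2-SVP to B3LYP-D3(BJ)/6-31G(d)//B3LYP-D3(BJ)/def2-SVP lowers the barrier, counted from the separated molecules, by 2.3 kcal/mol. In electronic energy in the gas phase, the change from B3LYP-D3(BJ)/def2-SVP to M06-2X/6-31G(d)//B3LYP-D3(BJ)/def2-SVP raises the barrier, counted from the separated molecules, by 3.7 kcal/mol. In electronic energy in the gas phase, the change from B3LYP-D3(BJ)/def2-SVP to PBE0-D3(BJ)/def2-SVP//B3LYP-D3(BJ)/def2-SVP moves the barrier, counted from the separated molecules, by 0.7 kcal/mol, which counts as about the same. In electronic energy in the gas phase, the change from B3LYP-D3(BJ)/def2-SVP to ωB97X-D/def2-TZVP//B3LYP-D3(BJ)/def2-SVP raises the barrier, counted from the separated molecules, by 8.1 kcal/mol.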